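`C[C:8]#[N+:2][S-:3].CCS(=O)(=O)[C:1]#[N:9]>>CCS(=O)(=O)[c:1]1[s:3][n:2][c:8](C)[n:9]1`

`[CH:8]#[N+:2][S-:3].CCS(=O)(=O)[C:1]#[N:9]>>CCS(=O)(=O)[c:1]1[s:3][n:2][cH:8][n:9]1`

The two reactions shown share their class: either one, taken from left to right as drawn, is a 1,3-dipolar cycloaddition of a nitrile sulfide to a cyano group.

The methyl member and the hydrogen member share one molecule on the left-hand side, ethanesulfonyl cyanide, whose cyano group consists of C1 and N9. The second molecule on that side, in each reaction, is a nitrile sulfide with the chain C8, N2, S3, drawn with a positive charge on N2 and a negative charge on S3. Each left-hand side holds two molecules, and each right-hand side holds one: a thiadiazole whose five-membered ring contains two carbons, two nitrogens and one sulfur. Two bonds are new on the right-hand side, for both reactions alike: C8-N9 forms and S3-C1 forms. No bond is gone as drawn. C8-N2 and N9-C1, each a triple bond on the left-hand side, are ring bonds on the right-hand side, and the charges on N2 and S3 are gone. The one group that is changed stands on C8: the methyl member carries a methyl group there, the hydrogen member a hydrogen atom. C8 is an atom whose bonds change, and the group sits directly on it on both sides: on the nitrile carbon at the left, on the ring carbon between N2 and N9 at the right.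

One definition serves both members: right-hand side less left-hand side, taken between the separate, relaxed molecules of the two sides; the four reaction energies are computed at B3LYP-D3(BJ)/def2-SVP for the gas phase; structures are not part of the comparison: reactants and products are those of B3LYP-D3(BJ)/def2-SVP, and so are the harmonic frequencies; two reaction energies within 1.0 kcal/mol of each other are too close to call; otherwise the more negative one is named as the lower; each free energy is that of ideal gases at 1 atm and 298.15 K; where two molecules become one, the free motion of two is traded for vibration in one, and the entropy so lost puts the reaction energy in free energy above the electronic one.

In electronic energy the reaction energy of the methyl member is -61.6 kcal/mol and that of the hydrogen member -64.2 kcal/mol: the hydrogen member is lower in reaction energy by 2.6 kcal/mol.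

In free energy, -45.6 kcal/mol is computed as the reaction energy of the methyl member, -47.7 kcal/mol as that of the hydrogen member; the difference comes to 2.1 kcal/mol, and the lower value belongs to the hydrogen member.

On paper, the hydrogen member's reaction forwards and the methyl member's backwards add up to an exchange, whose energy is the hydrogen member's reaction energy less the methyl member's.

The methyl member's reaction energy shifts by +16.0 kcal/mol between electronic energy and free energy; the hydrogen member's shifts by +16.5 kcal/mol; the difference reads -2.6 kcal/mol in electronic energy and -2.1 kcal/mol in free energy and so changes by 0.5 kcal/mol.

For 40 counted pairs from 30 reactions of the class, by size, reaction energies shift by 16.8 kcal/mol in the median and differences change by 0.5 kcal/mol; eight in ten differences change by no more than 0.7 kcal/mol; a lower member is named in electronic energy in 32 pairs; in free energy that member stays lower in 29, gives way in none, and the call is too close in 3; this pair was itself counted for the class.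

Looking ahead to the next pair of this class, estimate the difference in free energy by the one in electronic energy; eight times out of ten the two lie within 0.7 kcal/mol; the ranking is kept in 29 of 32 ranked pairs; a difference changes by 0.5 kcal/mol in the median, a reaction energy on its own shifts by 16.8 kcal/mol: at least twice as much; what is measured is the change of the kind of energy, not the error of the harmonic treatment.

For this pair the rule is off by 0.5 kcal/mol, a miss within the 0.7 kcal/mol that covers eight pairs in ten; the hydrogen member stays the lower member, in electronic energy and in free energy.

How often such an estimate holds was counted on some computed cases of the class; for further cases it may hold less often.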